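How high is the barrier for `C[Si](C)(C)C[N+:3](=[CH2:8])[CH-:9]/[CH:2]=[CH:5]/C>>C[Si](C)(C)C[N:3]1[CH2:8][C@@H:5](C)[CH:2]=[CH:9]1`, and how much does that number depend on the level of theory?

Let us begin with the bonds. C8-C5 is the one new bond that has to be made: it joins the methylene end at C8 to C5, the carbon that carries the methyl group. No bond breaks outright as drawn. The drawing does show changes of order: N3-C8 drops to a single bond, C2-C5 drops to a single bond, and C9-C2 rises to a double bond.

Now look at the atoms on the left. N3 carries the positive charge and the trimethylsilylmethyl group, and C9 beside it carries the negative charge. The atoms N3, C9 and C2 run between C8 and C5, so joining those two ends closes a ring. In the product the formal charges are gone, and the ring as drawn has five atoms: N3, C8, C5, C2 and C9.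

As drawn, from left to right, this step is a 1,5-electrocyclisation of a C-vinyl azomethine ylide.

Your question has two parts, and I will put the same two things to each level: how high is the barrier, and what is the reaction energy? The saddle point and the minima on both sides were optimised at B3LYP-D3(BJ)/def2-SVP, in gas phase. Every other level here is a single point on those geometries.

Unless the sentence names something else, read every energy as electronic energy at B3LYP-D3(BJ)/def2-SVP in the gas phase and every barrier as measured from the reactant at its lowest located minimum. At the level of the optimisation, the calculation finds a barrier of 12.1 kcal/mol above the reactant at its lowest located minimum, in electronic energy at B3LYP-D3(BJ)/def2-SVP in the gas phase. The step as a whole comes with a -32.5 kcal/mol reaction energy between the reactant and the product, each at its lowest located minimum, in electronic energy at B3LYP-D3(BJ)/def2-SVP in the gas phase.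

Take the basis set next: what does B3LYP-D3(BJ)/def2-TZVP give? On those geometries, the calculation yields a barrier of 12.8 kcal/mol above the reactant at its lowest located minimum, in electronic energy at B3LYP-D3(BJ)/def2-TZVP//B3LYP-D3(BJ)/def2-SVP in the gas phase. Beside that barrier stands a -30.3 kcal/mol reaction energy between the reactant and the product, each at its lowest located minimum, in electronic energy at B3LYP-D3(BJ)/def2-TZVP//B3LYP-D3(BJ)/def2-SVP in the gas phase. How big is the step between these two levels? In electronic energy in the gas phase, the change from B3LYP-D3(BJ)/def2-SVP to B3LYP-D3(BJ)/def2-TZVP//B3LYP-D3(BJ)/def2-SVP moves the barrier, counted from the reactant at its lowest located minimum, by 0.7 kcal/mol: the two values count as about the same.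

Now for PBE0-D3(BJ)/def2-SVP, which keeps the basis set of the optimisation and changes the functional. What comes out for the ring closure? On the same geometries, the calculation brings a barrier of 11.1 kcal/mol above the reactant at its lowest located minimum, in electronic energy at PBE0-D3(BJ)/def2-SVP//B3LYP-D3(BJ)/def2-SVP in the gas phase. For the two ends of the step, it brings a -38.3 kcal/mol reaction energy between the reactant and the product, each at its lowest located minimum, in electronic energy at PBE0-D3(BJ)/def2-SVP//B3LYP-D3(BJ)/def2-SVP in the gas phase.

The remaining level is M06-2X/6-311+G(d,p), with a functional and a basis set of its own. Here the ring closure comes out with a barrier of 11.9 kcal/mol above the reactant at its lowest located minimum, in electronic energy at M06-2X/6-311+G(d,p)//B3LYP-D3(BJ)/def2-SVP in the gas phase. The product then stands at a -37.9 kcal/mol reaction energy between the reactant and the product, each at its lowest located minimum, in electronic energy at M06-2X/6-311+G(d,p)//B3LYP-D3(BJ)/def2-SVP in the gas phase. And the shift against the level of the optimisation? In electronic energy in the gas phase, the change from B3LYP-D3(BJ)/def2-SVP to M06-2X/6-311+G(d,p)//B3LYP-D3(BJ)/def2-SVP moves the barrier, counted from the reactant at its lowest located minimum, by 0.2 kcal/mol: the two values count as about the same.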